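Which bonds change in the step `[CH:7]#[N+:9][CH2-:6].CO/[CH:5]=[CH:4]/C>>CO[C@H:5]1[CH2:6][N:9]=[CH:7][C@@H:4]1C`, and how does this step stand in its class? In `[CH:7]#[N+:9][CH2-:6]`, C7 carries one hydrogen and a triple bond to N9, and N9, with a formal positive charge, joins C7 to C6, a methylene end with a formal negative charge. In `CO/[CH:5]=[CH:4]/C`, C5 bears a methoxy group and one hydrogen, C4 bears a methyl group and one hydrogen, and the two groups stand trans across the double bond as drawn. As drawn, from left to right, this step is a 1,3-dipolar cycloaddition of a nitrile ylide to an alkene. The product `CO[C@H:5]1[CH2:6][N:9]=[CH:7][C@@H:4]1C` is a five-membered ring with one nitrogen atom and no formal charge. C7-C4 and C6-C5 are the new bonds, and C4-C5 drops to a single bond. The carbon-nitrogen triple bond of the ylide appears in the product as a double bond. The geometries come from B3LYP-D3(BJ)/def2-SVP and stay the same at both levels; the comparison is of electronic energies in the gas phase; each reaction energy is taken between the separate, relaxed molecules of the two sides. From B3LYP/def2-SVP to B3LYP-D3(BJ)/def2-SVP this step's reaction energy goes from -59.4 kcal/mol to -65.3 kcal/mol: the reaction energy shifts by -5.9 kcal/mol. For this class (262 counted steps), the shift has a median of -7.4 kcal/mol, eight of ten from -9.0 kcal/mol to -6.1 kcal/mol; among those counted, this step lies over that span. Given a further step of the class, the estimate of the reaction energy at B3LYP-D3(BJ)/def2-SVP is the value at B3LYP/def2-SVP less 7.4 kcal/mol, give or take 1.6 kcal/mol, that span's farthest reach from its median; such a margin covers the move from one level to the other and says nothing of the error left at the second. Worked on this step, -59.4 kcal/mol less 7.4 kcal/mol makes -66.8 kcal/mol; at B3LYP-D3(BJ)/def2-SVP the calculation gives -65.3 kcal/mol; 1.5 kcal/mol apart, inside the margin; a step beyond the span's end nearer the median can still lie inside the margin, which is the span's longer side. B3LYP-D3(BJ)/def2-SVP puts this step's reaction energy too high: on the same geometries ωB97M-V/def2-TZVP gives -72.9 kcal/mol.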